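The drawing comes before any energy: `CC(=O)[CH:1]=[N+:5]=[N-:3].CN(C)[CH:7]=[CH2:2]>>CC(=O)[C@H:1]1[N:5]=[N:3][CH2:2][C@H:7]1N(C)C`. On the left, C1 carries one hydrogen and a carbonyl group with a methyl on it, and it is joined to N5, the middle atom of the diazo chain, which ends in N3. N5 bears a formal positive charge and N3 a formal negative one. In the alkene, C7 carries the dimethylamino group and C2 is a bare methylene end. The new bonds are C1-C7 and N3-C2, so the chain and the alkene close into a ring of five atoms. C1-N5 drops to a single bond, and so does C7-C2.

The step drawn here, read from left to right, is a 1,3-dipolar cycloaddition of a diazo compound to an alkene.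

What has to be known before anyone quotes a barrier for this step? Which saddle point is meant, how high it stands, and above what. At the saddle point in question the reacting atoms form a ring of five atoms, and the carbonyl group on C1 is s-trans. How high does it stand, and how firm is a single figure? An energy carries its meaning only with its terms named. Barriers are counted from the separated molecules; unless something else is named they are given in electronic energy, in the gas phase, at ωB97M-V/def2-TZVP//B3LYP-D3(BJ)/def2-SVP. On those terms the calculation arrives at a 19.4 kcal/mol barrier in electronic energy above the separated molecules at ωB97M-V/def2-TZVP//B3LYP-D3(BJ)/def2-SVP in the gas phase.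

Is that figure tied to the method that evaluates it? A fair test keeps the structures fixed and changes only the evaluation of the energy. On the geometries optimised at B3LYP-D3(BJ)/def2-SVP, the saddle point's and those of the minima on both sides, the barrier in electronic energy above the separated molecules in the gas phase comes to 13.9 kcal/mol at B3LYP-D3(BJ)/def2-SVP, 19.5 kcal/mol at B3LYP/6-31G(d), 13.7 kcal/mol at PBE0-D3(BJ)/def2-TZVP and 19.4 kcal/mol at ωB97M-V/def2-TZVP. A sceptic also wants each move stated against the level that produced the geometries. For one swap, in electronic energy in the gas phase, the change from B3LYP-D3(BJ)/def2-SVP to B3LYP/6-31G(d)//B3LYP-D3(BJ)/def2-SVP raises the barrier, counted from the separated molecules, by 5.6 kcal/mol. For the other swap, in electronic energy in the gas phase, the change from B3LYP-D3(BJ)/def2-SVP to PBE0-D3(BJ)/def2-TZVP//B3LYP-D3(BJ)/def2-SVP moves the barrier, counted from the separated molecules, by 0.2 kcal/mol, which counts as about the same.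

Where does the step lead, and how much does that answer depend on the level? The calculation reports a reaction energy of -9.8 kcal/mol in electronic energy between the minima at the two ends of the path at B3LYP-D3(BJ)/def2-SVP in the gas phase. The step ends with a reaction energy of -18.8 kcal/mol in electronic energy between the minima at the two ends of the path at ωB97M-V/def2-TZVP//B3LYP-D3(BJ)/def2-SVP in the gas phase.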